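On seeing the two structures, the forecaster thought of a cyclic event in which a three-atom dipole attacks a carbon-hydrogen sigma bond of an alkane. The drawn reaction is `C/[CH:1]=[NH+:4]\[CH-:7]N.C[CH2:3]C>>C[CH2:1][NH:4][CH:7](N)[CH:3](C)C`. As drawn, C1 is doubly bonded to the positively charged N4, which is bonded in turn to the negatively charged C7, and C7 carries an amino group while C1 carries a methyl group. The other molecule offers the C3-H3 bond at its middle carbon. Partner A is `C/[CH:1]=[NH+:4]\[CH-:7]N`, which bears C1, N4 and C7, and partner B is `C[CH2:3]C`, which bears C3 and H3. In the product, the former H3 sits on C1 and C3 is joined to C7. The reacting atoms C1, N4, C7, C3 and H3 make up a ring of five atoms at the transition state.

The forecaster reasoned that an unactivated alkane carbon-hydrogen bond should be a poor partner, since it was thought to be nonpolar and strong. It reasoned that such a bond would offer no low-lying orbital to take up the carbanion's electrons. The forecaster judged that the amino group and the methyl group would help only a little. It expected the hydrogen to have to bridge while the two carbons were still approaching, and it expected this awkward arrangement to be costly in energy. For the geometry, the forecaster pictured H3 roughly midway between its two carbons but closer to C3, and it argued that cleavage of the old bond would trail the building of the new one. As to the place of the saddle point on the path, the forecaster argued that the reorganisation required should outweigh the release of energy that it expected for the step.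

The geometry comes first. At the start, the optimised structures have C3-H3 at 1.10 Å at the reactant end of the path. At the saddle point the same bond is stretched, and the calculation finds C3-H3 at 1.47 Å at the transition state. For this breaking bond, the forecast of 1.30 Å for C3-H3 is 0.17 Å shorter than the calculated value. The hydrogen's other contact appears as C1-H3 at 1.35 Å, on its way to C1-H3 at 1.11 Å at the product end of the path. The blind forecast of 1.45 Å for C1-H3 at the transition state is 0.10 Å longer than the calculated value and counts as a hit. The guess that H3 would lie closer to C3 does not hold, however: it lies closer to C1. The carbon-carbon contact stands as C7-C3 at 2.67 Å. The motion across the saddle point is characterised by a single imaginary frequency of 1233i cm-1; within that mode, C3-H3 makes up 54% of the stretching of the three forming and breaking bonds in the imaginary mode, and C1-H3 makes up 45% of the stretching of the three forming and breaking bonds in the imaginary mode.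

How far have the bonds come in electronic terms? A convention is needed here: charges are IAO charges and bond orders are Wiberg bond orders in the IAO basis, at B3LYP-D3(BJ)/def2-SVP. By that measure, C3-H3 has made 55% of its change in bond order at the transition state, and C1-H3 has made 55% of its change in bond order. For the carbon-carbon bond, C7-C3 has made 25% of its change in bond order. By this measure, the guess that cleavage would trail does not hold: C3-H3 is level with C1-H3 and ahead of C7-C3. Over all of them, on average the three forming and breaking bonds stand at 45% of their change in bond order. Regarding the place of the saddle point on the path, the blind forecast that the transition state would be central holds: the transition state is central. The calculation also describes the course of the changes: along the path the bonds change in one stage.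

What remains is the height of the saddle point. The convention for the energies is this: barriers are counted from the complex of the two partners; unless something else is named they are given in electronic energy, in the gas phase, at ωB97M-V/def2-TZVP//B3LYP-D3(BJ)/def2-SVP. A decomposition is available at the level of the geometry, where the computed saddle point has a barrier in electronic energy above the separated molecules at B3LYP-D3(BJ)/def2-SVP in the gas phase that comes to 27.9 kcal/mol. Bringing each molecule into its shape at the saddle point has a cost, and the electronic distortion energy of partner A at B3LYP-D3(BJ)/def2-SVP in the gas phase, 25.3 kcal/mol, is smaller than that of partner B, 34.8 kcal/mol. Against these costs stands an electronic interaction energy of -32.1 kcal/mol between the two distorted partners at the transition state at B3LYP-D3(BJ)/def2-SVP in the gas phase. The step as a whole has a reaction energy in electronic energy between the minima at the two ends of the path at ωB97M-V/def2-TZVP//B3LYP-D3(BJ)/def2-SVP in the gas phase that comes to -47.5 kcal/mol. Counted from the complex, the calculation yields a barrier in electronic energy above the complex of the two partners at ωB97M-V/def2-TZVP//B3LYP-D3(BJ)/def2-SVP in the gas phase that comes to 34.5 kcal/mol. On this height, the blind forecast of 40.0 kcal/mol for the barrier in electronic energy above the complex of the two partners at ωB97M-V/def2-TZVP//B3LYP-D3(BJ)/def2-SVP in the gas phase lies 5.5 kcal/mol over the calculated value.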